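`CC(C)/[CH:2]=[S+:8]/[O-:1].CC(C)(C)[C:4]#[CH:3]`

C2-C4 and O1-C3 are the two bonds to be made in `CC(C)/[CH:2]=[S+:8]/[O-:1].CC(C)(C)[C:4]#[CH:3]>>CC(C)[C@H:2]1[S:8][O:1][CH:3]=[C:4]1C(C)(C)C`. As drawn, from left to right, this step is a 1,3-dipolar cycloaddition of a sulfine (a thiocarbonyl oxide) to an alkyne.

What are the two molecules? The sulfine is a chain of three atoms: C2, S8 and O1. C2 carries one hydrogen and an isopropyl group and is doubly bonded to S8. S8 carries the formal positive charge. O1, singly bonded to S8, carries the formal negative charge. The alkyne is terminal: C3 carries one hydrogen, C4 carries a tert-butyl group, and C4-C3 is a triple bond.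

Which atoms meet? The two ends of the sulfine's chain meet the two alkyne carbons. C2 meets C4, the carbon with the tert-butyl group, and O1 meets C3, the carbon with the hydrogen. In the calculation, the saddle point has the reacting atoms C2, S8, O1, C3 and C4 in a ring of five atoms.

Is any bond broken outright? None is. The other bonds that the step touches stay between the same atoms. C2-S8 drops to a single bond. C4-C3, a triple bond in the alkyne, is a double bond in the product. S8-O1 is drawn as a single bond on both sides.

What is new in the product? It holds a new ring of five atoms, running C2, S8, O1, C3, C4. C2 now bears its hydrogen, its isopropyl group, S8 and C4, and is drawn as a stereocentre. S8 carries no formal charge. C3 now bears O1, and C4 now bears C2.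

Gas phase, electronic energies, barriers from the separated molecules; the geometries come from B3LYP-D3(BJ)/def2-SVP. This step's barrier reads 25.0 kcal/mol at B3LYP/def2-SVP and 14.9 kcal/mol at B3LYP-D3(BJ)/def2-SVP, a move by -10.1 kcal/mol. The class's own record, 511 steps computed alike: a median move of -8.9 kcal/mol, eight of ten from -10.6 kcal/mol to -6.8 kcal/mol: this step lies inside that span. The barrier at B3LYP/def2-SVP with the class's median added came within 2.1 kcal/mol of the barrier at B3LYP-D3(BJ)/def2-SVP in eight of ten or more of these steps: allow for as much on a next step of the class. This step's own sum, 16.1 kcal/mol, misses its barrier at B3LYP-D3(BJ)/def2-SVP by 1.2 kcal/mol: within the allowance. The def2-SVP basis is too small for the bonds of oxidised sulfur. With the geometries unchanged, a better level, ωB97M-V/def2-TZVP, gives this step a barrier of 25.9 kcal/mol.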